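`N[CH:6]1[O:5][CH2:7][CH2:9]1`

The bonds that have to change are C7-C9, C6-O5, C6-C9 and C7-O5, all four of them in the ring of the reactant in `N[CH:6]1[O:5][CH2:7][CH2:9]1>>N[CH:6]=[CH2:9].[O:5]=[CH2:7]`. This step is classed by the bonds that change in it: a carbon-carbon bond breaks, a carbon-oxygen bond breaks, a carbon-carbon single bond becomes a double bond and a carbon-oxygen single bond becomes a double bond; the other members are steps that start from one molecule, taken from two public data sets and computed anew, that share this pattern. The class takes in which changing bonds share an atom and leaves out all else in a structure; in size the members go up to 9 non-hydrogen atoms. The reactant, `N[CH:6]1[CH2:9][CH2:7][O:5]1`, is an oxetane: a saturated ring of four atoms, with O5 bonded to C6 and C7, and C9 bonded to C6 and C7. C6 is the ring's one substituted carbon and bears an amino group and one hydrogen, which puts the nitrogen and the ring oxygen on the same carbon. C7 and C9 are methylene carbons with two hydrogens each. The molecule is neutral, and the nitrogen lies outside the ring. C7-C9 breaks and C6-O5 breaks, and these two bonds stand opposite each other in the ring, sharing no atom. C6-C9 rises to a double bond, and C7-O5 rises to a double bond. The ring is gone and two neutral molecules stand in its place. One is `[CH2:9]=[CH:6]N`, vinylamine, with the new double bond between C6, which bears the amino group and one hydrogen, and C9, now a methylene end. The other is `[CH2:7]=[O:5]`, formaldehyde, with O5 now a carbonyl oxygen on C7, which bears two hydrogens. Electronic energies in the gas phase, barriers from the minimum at the reactant end of the path; both levels on geometries from B3LYP-D3(BJ)/def2-SVP. This step's barrier reads 46.1 kcal/mol at M06-2X/def2-TZVP and 45.2 kcal/mol at ωB97M-V/def2-TZVP, a move by -0.9 kcal/mol. In its class, 99 steps computed alike, the same change comes to -0.9 kcal/mol in the median and to between -1.5 kcal/mol and +0.7 kcal/mol in eight of ten: this step lies inside that span. Here the allowance outweighs the class's median move, -0.9 kcal/mol; take the barrier at M06-2X/def2-TZVP of a next step computed alike and add the median of its class; the barrier at ωB97M-V/def2-TZVP should lie within 1.6 kcal/mol of that: of the steps counted, eight of ten or more bear that out. This step itself: 46.1 kcal/mol at M06-2X/def2-TZVP against 45.2 kcal/mol at ωB97M-V/def2-TZVP, 0.9 kcal/mol apart; with the median added 45.2 kcal/mol, 0.0 kcal/mol apart: within the allowance. This step belongs to the 99 steps counted.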